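`O=[C:8]1[CH2:6][CH:7]=[C:5](Cl)[C@H:4](c2ccccc2)[O:1]1>>O=[C:8]=[O:1].Cl/[C:5]([CH:7]=[CH2:6])=[CH:4]\c1ccccc1`

`O=[C:8]1[CH2:6][CH:7]=[C:5](F)[C@@H:4](c2ccccc2)[O:1]1>>O=[C:8]=[O:1].F/[C:5]([CH:7]=[CH2:6])=[CH:4]\c1ccccc1`

Taken from left to right as drawn, each of the two reactions is a retro-hetero-Diels-Alder loss of carbon dioxide from a 3,6-dihydro-2-pyranone to a diene.

The change between the two structures is the group on C5: chlorine in the chloro member, fluorine in the fluoro member. On the left-hand side of each reaction stands one molecule, a six-membered ring with the atoms O1, C8, C6, C7, C5 and C4 in that order, and C4 bonded back to O1. On the right-hand side stand two molecules: carbon dioxide, which holds C8 and O1, and an open-chain diene with the carbon chain C6, C7, C5, C4. Two bonds of the ring are gone on the right: C6-C8 breaks and C4-O1 breaks. The right-hand side has three double bonds that the left-hand side lacks: C6-C7 rises to a double bond, C5-C4 rises to a double bond, and O1-C8 rises to a double bond. C7-C5 drops to a single bond. The halogen stands on C5 on both sides. On the left, C5 is a ring carbon next to C4, one end of a breaking bond. On the right, C5 is an inner carbon of the diene, between C4 and C7. C5 is itself an atom whose bonds change, in C5-C4 and C7-C5, and neither of the two breaking bonds touches it.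

Neither the kind of energy nor the medium changes: each number is an electronic reaction energy in the gas phase; both reaction energies are defined alike: the difference between the separate, relaxed molecules of the two sides, with the left-hand side subtracted; reactants and products keep the structures optimised at B3LYP-D3(BJ)/def2-SVP, at whichever level their energy is computed; two reaction energies within 1.0 kcal/mol of each other are too close to call; otherwise the more negative one is named as the lower.

At B3LYP-D3(BJ)/def2-SVP the reaction energy of the chloro member is -2.1 kcal/mol and that of the fluoro member -5.2 kcal/mol; the fluoro member's reaction energy is the lower of the two, by 3.1 kcal/mol.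

For the reaction energy at B3LYP-D3(BJ)/def2-TZVP the calculation returns -8.2 kcal/mol for the chloro member and -11.5 kcal/mol for the fluoro member, so that the fluoro member lies 3.3 kcal/mol lower.

Run the fluoro member's reaction forwards and the chloro member's backwards, on paper: the energy of that exchange is the fluoro member's reaction energy less the chloro member's.

From B3LYP-D3(BJ)/def2-SVP to B3LYP-D3(BJ)/def2-TZVP, -6.1 kcal/mol is the shift of the chloro member's reaction energy and -6.3 kcal/mol that of the fluoro member's: the difference goes from -3.1 kcal/mol to -3.3 kcal/mol, a change of 0.2 kcal/mol.

The count for this class covers 388 pairs built from 307 reactions: a pair's difference changes by a median of 0.3 kcal/mol, against 6.6 kcal/mol for a reaction energy alone, both as sizes; in eight pairs out of ten the change is 0.8 kcal/mol or less; 286 pairs can be ranked at B3LYP-D3(BJ)/def2-SVP, and at B3LYP-D3(BJ)/def2-TZVP the ranking is unchanged in 260, reversed in none and lost, as too close, in 26; this pair is one of the pairs counted for the class.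

In the case of one more pair from this class, take the difference as it stands at B3LYP-D3(BJ)/def2-SVP and use that value at B3LYP-D3(BJ)/def2-TZVP: eight pairs out of ten stay within 0.8 kcal/mol; the ranking is kept in 260 of 286 ranked pairs; one reaction energy alone shifts by 6.6 kcal/mol in the median, at least double the 0.3 kcal/mol of a difference; agreement between the two settings is counted; the accuracy of either level is a separate matter.

Carried over unchanged, this pair's difference would be off by 0.2 kcal/mol, within the 0.8 kcal/mol allowed; the ranking is the same both times: the fluoro member lies lower at B3LYP-D3(BJ)/def2-SVP and at B3LYP-D3(BJ)/def2-TZVP.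

How often such an estimate holds was counted on some computed cases of the class; for further cases it may hold less often.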